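`[NH2+:6]([C@H]1c2n(cnc2NC(=N1)N)CC#CCO)[C@@]([O-:8])(Oc1ccccc1)C.[nH:10]1[c:4](=[O:1])cccc1`

Which hydrogen stands closer to its new oxygen at the transition state, H10 or H6, in the step `[NH2+:6]([C@H]1c2n(cnc2NC(=N1)N)CC#CCO)[C@@]([O-:8])(Oc1ccccc1)C.[nH:10]1[c:4](=[O:1])cccc1>>n1cn(c2[C@H]([NH:6][C@@](C)([OH:8])Oc3ccccc3)N=C(Nc21)N)CC#CCO.[c:4]1([OH:1])[n:10]cccc1`?

As drawn, the step is a proton relay through 2-pyridone that turns a zwitterionic tetrahedral adduct into the neutral one.

Read the drawn structures. The substrate has one tetrahedral carbon that bears a methyl group, a phenoxy group, the oxygen O8 with its negative charge and the nitrogen N6 with its positive charge. N6 carries H6 and is also bonded to a ring carbon. The pyridone is a six-membered ring. Its N10 carries H10 and sits next to C4, and C4 carries O1 as a carbonyl oxygen.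

Setting the two sides of the arrow against each other, two bonds form, O8-H10 and H6-O1, and two break, N6-H6 and N10-H10. O1 is drawn with a double bond to C4 in the pyridone and with a single bond to C4 in the product. The pyridone thus gives up H10 at N10 and takes up H6 at O1, while the substrate gives up H6 at N6 and takes up H10 at O8.

Which of the two new bonds is shorter at the saddle point, and which of the two breaking bonds?

The two breaking bonds measure N6-H6 at 1.05 Å at the reactant end of the path and N10-H10 at 1.05 Å at the start of the path. For the new bonds, O8-H10 at the saddle point, 1.17 Å, is shorter than H6-O1, 1.46 Å. For the breaking bonds, N6-H6 at the saddle point, 1.11 Å, is shorter than N10-H10, 1.34 Å. The two new bonds measure O8-H10 at 0.99 Å at the product end of the path and H6-O1 at 1.00 Å at the end of the path.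

What do the bond orders say of the same picture? The Wiberg bond orders were taken from GFN2-xTB. The new bonds carry an O8-H10 bond order of 0.50 at the transition state and an H6-O1 bond order of 0.21. The breaking bonds carry an N6-H6 bond order of 0.68 and an N10-H10 bond order of 0.37. The carbon-oxygen bond of the pyridone carries an O1-C4 bond order of 1.39.

How high is the step, and what is its reaction energy?

The neural network potential OrbMol v2 yielded both energies and geometries. Values are gas-phase electronic energy, counted from the path's first minimum, unless noted; at the reactant end the molecules lie together as one complex. The calculation puts the step at a 4.6 kcal/mol barrier. For the step as drawn, it comes with a reaction energy of -4.0 kcal/mol from one end of the path to the other, with the products together as one complex. The barrier rests on a single starting conformer. The potential approximates ωB97M-V with def2-TZVPD. The energy of the saddle point was lowered by three tenths of a kcal/mol, a shift fitted to DFT on similar steps.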